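Notes to self on a blind forecast and how it compares with the calculation. The forecaster had the drawn structures, the bonds that change, the method and the medium. It had no energy, no length and no bond order from the calculation.

The reaction as drawn is `[H]/[N:7]=[CH:8]\C.C[N:9]([OH:1])[CH3:5]>>C[N:9]=[CH2:5].C[CH:8]([NH2:7])[OH:1]`. For the naming, partner A is `C[N:9]([CH3:5])[OH:1]`, which bears O1, H5, C5 and N9, and partner B is `[H]/[N:7]=[CH:8]\C`, which bears N7 and C8. Reading the structures: H5 sits on the methyl carbon C5, which is bonded to N9, and N9 carries the hydroxyl oxygen O1. On the other molecule N7 is doubly bonded to C8. C5-H5 breaks and N9-O1 breaks. H5-N7 forms and O1-C8 forms. The reacting atoms H5, C5, N9, O1, C8 and N7 make a ring of six at the transition state.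

The reasoning behind the forecast went like this. The forecaster pictured a single cyclic motion in which the hydrogen crosses the ring while the oxygen changes partners. It reasoned that a weak nitrogen-oxygen bond would be traded for a strong carbon-oxygen bond, and that the reaction should therefore release energy. The forecaster argued that the lone pair on N9 would have to be pushed toward C5 while the oxygen was only partly attached to C8, and that this should cost energy on the way up, but it was mistaken about the lone pair: N9 keeps it, and formally it is the C5-H5 electrons that move toward N9. The methyl groups were thought to ease the climb slightly. For the geometry it expected H5 to sit roughly midway between C5 and N7. The nitrogen-oxygen bond was expected to be stretched but still partly intact. For the position of the transition state along the path the forecaster concluded that it would be central.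

Now the calculated geometry, starting with the hydrogen. On the side it leaves, the optimised structures have a C5-H5 distance of 1.10 Å at the reactant end of the path and a C5-H5 distance of 1.35 Å at the transition state. On the side it goes to, the saddle point has an H5-N7 distance of 1.32 Å. For this contact, the forecast of 1.40 Å for H5-N7 was 0.08 Å too long, which counts as a hit. Next the oxygen and the bond that lets it go: the path begins with an N9-O1 distance of 1.44 Å at the reactant end of the path and reaches an N9-O1 distance of 1.93 Å at the transition state. The forecast of 1.80 Å for N9-O1 was 0.13 Å too short, which counts as a hit. The new contact of the oxygen shows an O1-C8 distance of 2.17 Å.

How far has each bond come? A convention is needed here: the charges are IAO charges and the bond orders are of Wiberg's kind, in the IAO basis. For the hydrogen transfer, C5-H5 stands at 53% of its change in bond order at the transition state, and H5-N7 stands at 46% of its change in bond order. For the oxygen transfer, N9-O1 stands at 49% of its change in bond order, and O1-C8 stands at 24% of its change in bond order. Over the set, on average the four forming and breaking bonds stand at 43% of their change in bond order. On where that puts the saddle point: the blind forecast that the transition state would be central holds: this is a central transition state.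

Last the energy. Convention again: energies are given in electronic energy at B3LYP-D3(BJ)/def2-SVP in the gas phase, unless something else is named, and a barrier is counted from the separated molecules. Splitting the climb into its parts, the 54.4 kcal/mol of electronic energy to distort partner A, the 3.8 kcal/mol of electronic energy to distort partner B and the electronic interaction energy of -14.0 kcal/mol between them add up to the barrier of 44.2 kcal/mol in electronic energy above the separated molecules at B3LYP-D3(BJ)/def2-SVP in the gas phase. As to the height itself, the blind forecast of 33.0 kcal/mol for the barrier in electronic energy above the separated molecules at B3LYP-D3(BJ)/def2-SVP in the gas phase was 11.2 kcal/mol too low. With the geometries unchanged, a better level, ωB97M-V/def2-TZVP, gives this step a barrier of 56.3 kcal/mol.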